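Notes to self, for later. Two bonds have to be made in `FC(F)[C:3]#[N+:2][S-:7].C[C:6](C)=[N:1]CC#N>>C[C:6]1(C)[C:3](C(F)F)=[N:2][S:7][N:1]1CC#N`: C3-C6 and S7-N1. The step drawn here, read from left to right, is a 1,3-dipolar cycloaddition of a nitrile sulfide to an imine. This way round is computed here as a rival to the other one; whether partners of these two kinds take it in an experiment is not said here.

Reading the left side: in `FC(F)[C:3]#[N+:2][S-:7]` the chain runs C3, N2, S7, with a formal plus on N2 and a formal minus on S7. C3 carries the difluoromethyl group and is triply bonded to N2. In `C[C:6](C)=[N:1]CC#N` C6 carries two methyl groups and is doubly bonded to N1, and N1 carries a methylene that ends in the cyano group. So the two new bonds join the ends of the three-atom chain to the two atoms of the imine unit: C3 goes to C6, S7 goes to N1.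

Now the right side. `C[C:6]1(C)[C:3](C(F)F)=[N:2][S:7][N:1]1CC#N` holds a five-membered ring. Walking round it from C6: C3, N2, S7, N1, and back to C6. C6 keeps both methyl groups and now has four single bonds. C3 keeps the difluoromethyl group. N1 keeps the methylene with the cyano group, and that group stays outside the ring. C6-N1 drops to a single bond. C3-N2 is drawn triple on the left and double on the right. The drawing on the right carries no formal charges.

What is open is how high the climb goes and where along the way the transition state stands. Ground rules for every number below: unless something else is named, an energy here is an electronic energy at B3LYP-D3(BJ)/def2-SVP in the gas phase, and a barrier is counted from the complex of the two partners. Charges are IAO charges and bond orders are Wiberg bond orders in the IAO basis.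

Take C3-C6 and S7-N1 at a point on the climb. 23% into the stretch of the path in which the bonds change, the electronic energy at B3LYP-D3(BJ)/def2-SVP in the gas phase stands at 16.7 kcal/mol above the complex of the two partners; C3-C6 is 2.35 Å long (bond order 0.16), S7-N1 is 2.64 Å long (0.13).

Where does the transition state lie? In the calculation, the transition state comes at 40% of the stretch of the path in which the bonds change. How high is it? The climb comes out as a barrier of 19.2 kcal/mol in electronic energy above the complex of the two partners at B3LYP-D3(BJ)/def2-SVP in the gas phase. Beside it stands a barrier of 21.9 kcal/mol in electronic energy above the complex of the two partners at ωB97M-V/def2-TZVP//B3LYP-D3(BJ)/def2-SVP in the gas phase.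

How far have the bond changes come at that point? Here, judged by how far the bond changes have come at the transition state, 34% on average (under 40% early, over 60% late), the transition state is early; the per cent of the stretch says where it lies on the way, which is another measure. The path runs in one stage.

Now C3-C6 and S7-N1 once more, beyond the transition state. 76% into the stretch of the path in which the bonds change, the electronic energy at B3LYP-D3(BJ)/def2-SVP in the gas phase stands at 1.5 kcal/mol above the complex of the two partners; C3-C6 is 1.66 Å long (bond order 0.86), S7-N1 is 2.24 Å long (0.71). At 76% of that stretch the path is not yet at its end: the energy there lies 22.5 kcal/mol above the minimum at the product end of the path. For the whole step the calculation finds a reaction energy in electronic energy between the minima at the two ends of the path at B3LYP-D3(BJ)/def2-SVP in the gas phase that comes to -21.0 kcal/mol. B3LYP-D3(BJ)/def2-SVP puts this step's reaction energy too high: on the same geometries ωB97M-V/def2-TZVP gives -33.1 kcal/mol.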